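`C[C:2](=[O:6])[CH-:5][N+:7]#[C:9]C1OCCO1`

What does exchanging the group on C9 do to this ring closure, from the barrier to the transition state?

One group is all that differs: on C9 the 1,3-dioxolan-2-yl member carries a 1,3-dioxolane ring through its carbon between the two ring oxygens, and the oxazol-2-yl member carries an oxazole ring through its carbon between ring oxygen and ring nitrogen. Write the two reactions out side by side: `C[C:2](=[O:6])[CH-:5][N+:7]#[C:9]C1OCCO1>>C[c:2]1[o:6][c:9](C2OCCO2)[n:7][cH:5]1` for the 1,3-dioxolan-2-yl member and `C[C:2](=[O:6])[CH-:5][N+:7]#[C:9]c1ncco1>>C[c:2]1[o:6][c:9](-c2ncco2)[n:7][cH:5]1` for the oxazol-2-yl member.

Now read the labels. In each reactant, C2 bears a methyl group and the carbonyl oxygen O6. C5 carries the formal negative charge and stands between C2 and N7. N7 carries the formal positive charge and is triply bonded to C9. In each product, O6 is bonded to C9, and C2, O6, C9, N7 and C5 make up one ring. C9-O6 is the new bond. The exchanged group stands directly on C9, an atom that gains a bond in this step.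

That leaves several open questions. How high is the barrier in each member? How far has the new bond come at each transition state? What charge sits at each end of it?

Begin with the energies. Barriers are counted from the reactant at its lowest located minimum; unless something else is named they are given in electronic energy, in the gas phase, at ωB97M-V/def2-TZVP//B3LYP-D3(BJ)/def2-SVP. In the calculation, going from the 1,3-dioxolan-2-yl member to the oxazol-2-yl member raises the barrier in electronic energy above the reactant at its lowest located minimum at ωB97M-V/def2-TZVP//B3LYP-D3(BJ)/def2-SVP in the gas phase by 1.4 kcal/mol, from 1.6 kcal/mol to 3.0 kcal/mol.

Next, take the two transition states side by side. By bond order is meant the Wiberg bond order in the IAO basis, by charge the IAO charge, at B3LYP-D3(BJ)/def2-SVP. For their position along the path, the transition state is early in both members. C9 holds the exchanged group, and C9-O6 is the bond to ask about now: what share of its change has it made? In the optimised structures, the share of its change in bond order that C9-O6 has made at the transition state of the 1,3-dioxolan-2-yl member, 12%, and that at the transition state of the oxazol-2-yl member, 12%, are about the same.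

Where does the step end for each member? Comparing the two sides of each reaction, the reaction energy in electronic energy between the separate, relaxed molecules of the two sides at ωB97M-V/def2-TZVP//B3LYP-D3(BJ)/def2-SVP in the gas phase for the 1,3-dioxolan-2-yl member, -47.0 kcal/mol, is higher than that for the oxazol-2-yl member, -48.4 kcal/mol. The barriers can be read a second way as well, at the level of the geometries: the barrier in electronic energy above the reactant at its lowest located minimum at B3LYP-D3(BJ)/def2-SVP in the gas phase for the 1,3-dioxolan-2-yl member, 2.4 kcal/mol, and that for the oxazol-2-yl member, 3.1 kcal/mol, are about the same.

Back to the transition states and the two ends of the new bond. What charge does C9 hold, the atom that carries the exchanged group? At that end, the charge on C9 at the transition state of the oxazol-2-yl member, 0.07 e, is more negative than that at the transition state of the 1,3-dioxolan-2-yl member, 0.10 e. And what of O6, at the other end? There, the charge on O6 at the transition state of the 1,3-dioxolan-2-yl member, -0.48 e, is more negative than that at the transition state of the oxazol-2-yl member, -0.43 e.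

Does the barrier go along with the charge on O6 at the transition state in this pair?

In this pair the lower barrier in electronic energy above the reactant at its lowest located minimum at ωB97M-V/def2-TZVP//B3LYP-D3(BJ)/def2-SVP in the gas phase goes with the more negative charge on O6 at the transition state.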